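`O=C1CC[N+:1](=[CH2:8])[N-:2]1.CN(C)C(=O)[CH:7]=[CH2:9]`

Let me start with what stays put. Both reactions use the same dipole, `O=C1CC[N+:1](=[CH2:8])[N-:2]1`. As drawn, N1 carries the positive charge, N2 the negative one, and C8 is the methylene end on N1. Both reactions also use an alkene with a bare methylene end, C9, and a substituted carbon, C7. Here are the two reactions as drawn: `O=C1CC[N+:1](=[CH2:8])[N-:2]1.CN(C)C(=O)[CH:7]=[CH2:9]>>CN(C)C(=O)[C@@H:7]1[CH2:8][N:1]2CCC(=O)[N:2]2[CH2:9]1` and `O=C1CC[N+:1](=[CH2:8])[N-:2]1.C1CC([CH:7]=[CH2:9])C1>>O=C1CC[N:1]2[CH2:8][C@@H:7](C3CCC3)[CH2:9][N:2]12`.

I read the same bond changes in each. C8-C7 forms. N2-C9 forms. C8-N1 drops to a single bond, and C7-C9 drops to a single bond.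

One thing differs, the group on C7. One member has dimethylcarbamoyl there, the other cyclobutyl. C7 gains a bond, and the change sits directly on that atom. C9 carries hydrogens alone in both alkenes.

Three questions, then. What happens to the barrier? What happens at C8-C7, the new bond at the changed carbon? What happens at N2-C9, at the other end of the alkene?

I take the barrier now. The level is ωB97M-V/def2-TZVP//B3LYP-D3(BJ)/def2-SVP in the gas phase, the energies are given in electronic energy and a barrier is counted from the separated molecules, unless something else is named. Each member's transition state is the exo one; the endo paths are not compared here. From the dimethylcarbamoyl member to the cyclobutyl member the barrier in electronic energy above the separated molecules at ωB97M-V/def2-TZVP//B3LYP-D3(BJ)/def2-SVP in the gas phase goes up by 2.7 kcal/mol, from 7.6 kcal/mol to 10.3 kcal/mol.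

Now I go to the transition states. By bond order is meant the Wiberg bond order in the IAO basis, by charge the IAO charge, at B3LYP-D3(BJ)/def2-SVP. I look at the two new bonds member by member. Here I find C8-C7 at 2.18 Å and N2-C9 at 2.20 Å at the transition state of the dimethylcarbamoyl member. Beside that stands C8-C7 at 2.16 Å and N2-C9 at 2.25 Å at the transition state of the cyclobutyl member.

I begin at the changed carbon, with C8-C7, and take the charges on the other reacting atoms along with it. The two members are about the same in the C8-C7 distance, the charge on C8, the charge on N2 and the charge on C9, all at the transition state.

Then I turn to the far end of the alkene. N2-C9 at the transition state of the dimethylcarbamoyl member, 2.20 Å, is shorter than that bond at the transition state of the cyclobutyl member, 2.25 Å.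

What about the atom that carries the group? The charge on C7 at the transition state of the cyclobutyl member, -0.16 e, is more positive than that at the transition state of the dimethylcarbamoyl member, -0.22 e.

Where on the path does the saddle point sit? The transition state is early in both members.

Where does the step end? The reaction energy in electronic energy between the separate, relaxed molecules of the two sides at ωB97M-V/def2-TZVP//B3LYP-D3(BJ)/def2-SVP in the gas phase for the dimethylcarbamoyl member, -45.2 kcal/mol, and that for the cyclobutyl member, -45.4 kcal/mol, are about the same.

I return to the two barriers for a final look. The barrier in electronic energy above the separated molecules at B3LYP-D3(BJ)/def2-SVP in the gas phase for the cyclobutyl member, 6.0 kcal/mol, is higher than that for the dimethylcarbamoyl member, 3.5 kcal/mol.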